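I start from the drawing: `C[N:8]=[N+:9]=[N-:1].CC(=O)OC[C:2]1=[CH:6]CCC1>>CC(=O)OC[C@@:2]12CCC[C@@H:6]1[N:1]=[N:9][N:8]2C`. I look at the alkene. C2 carries no hydrogen: it bears a methylene group, and that methylene holds the oxygen of the ester group. C6 carries one hydrogen. The ring of the alkene has five carbons. Now the azide. N8 carries the methyl group, N1 is a bare terminal nitrogen, and N9 stands between them with the formal positive charge. Partner A is `C[N:8]=[N+:9]=[N-:1]`, which bears N1, N8 and N9, and partner B is `CC(=O)OC[C:2]1=[CH:6]CCC1`, which bears C2 and C6.

As drawn, from left to right, this step is a 1,3-dipolar cycloaddition of an azide to an alkene.

I commit to the bond list from the drawn structures. N8-C2 forms. N1-C6 forms. C2-C6 drops to a single bond. N8-N9 drops to a single bond. C2 ends up bonded to N8, C6 and two other carbons. The product holds a new ring of five atoms, three of them nitrogen.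

That leaves open questions. How long are the new contacts at the saddle point? How far has each one come? Which partner gives electrons? What does the bending cost, and how high is the climb?

Contacts come next. The saddle point has 2.20 Å for N8-C2 and 2.14 Å for N1-C6 at the transition state. For scale, the optimised product has N8-C2 measuring 1.47 Å at the product end of the path and N1-C6 measuring 1.48 Å.

Lengths alone do not tell me progress, and I turn to bond orders. Charges are IAO charges and bond orders are Wiberg bond orders in the IAO basis, at B3LYP-D3(BJ)/def2-SVP. The saddle point carries an N8-C2 bond order of 0.28 at the transition state and an N1-C6 bond order of 0.35. On the bonds being weakened I find a C2-C6 bond order of 1.49 and an N8-N9 bond order of 1.43. N8-C2 has made 30% of its change in bond order. N1-C6 has made 36% of its change in bond order. I note a synchronicity of 0.90 at the transition state. Now I place the saddle point on the path. The transition state is early, and the path has a single stage.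

Next, the electrons. Partner B has given up 0.06 e of charge at the transition state, and partner A has taken up 0.06 e of charge at the transition state. I check the frontier orbitals as well. The gap from the HOMO of partner A to the LUMO of partner B at B3LYP-D3(BJ)/def2-SVP, 7.1 eV, is larger than the gap from the HOMO of partner B to the LUMO of partner A at B3LYP-D3(BJ)/def2-SVP, 5.8 eV.

Now I need energies. Unless the sentence names something else, read every energy as electronic energy with zero-point energy at ωB97X-D/def2-SVP on geometries from B3LYP-D3(BJ)/def2-SVP in the gas phase and every barrier as measured from the complex of the two partners. What does it cost to bend each partner into shape? The electronic distortion energy of partner B at B3LYP-D3(BJ)/def2-SVP in the gas phase, 7.3 kcal/mol, is smaller than that of partner A, 21.4 kcal/mol. Against that cost stands an electronic interaction energy of -17.7 kcal/mol between the two distorted partners at the transition state at B3LYP-D3(BJ)/def2-SVP in the gas phase.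

How high is the climb? The calculation gives a barrier that comes to 22.7 kcal/mol above the complex of the two partners, in electronic energy with zero-point energy at ωB97X-D/def2-SVP//B3LYP-D3(BJ)/def2-SVP in the gas phase.

Where does the step end? I land on a reaction energy of -28.1 kcal/mol between the minima at the two ends of the path, in electronic energy with zero-point energy at ωB97X-D/def2-SVP//B3LYP-D3(BJ)/def2-SVP in the gas phase.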